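Notes to self on the step `CC(=O)[CH:6]=[N+:8]=[N-:4].CN(C)[CH:3]=[CH2:7]>>CC(=O)[C@@H:6]1[N:8]=[N:4][C@H:3](N(C)C)[CH2:7]1`. Start with the groups as drawn. In `CC(=O)[CH:6]=[N+:8]=[N-:4]` an acetyl group sits on C6, and C6 carries the chain N8, N4. In `CN(C)[CH:3]=[CH2:7]` the dimethylamino group sits on C3, and C7 is a plain methylene end. C6-C7 forms and N4-C3 forms, so a five-membered ring closes, with acetyl and dimethylamino groups on the two carbons that flank the nitrogen pair in `CC(=O)[C@H]1C[C@@H](N(C)C)N=N1`.

Now the view from the structures alone. The forecaster reasoned that the acetyl group pulls electron density from C6, and so mistook C6 for the electrophilic end of its molecule, which in a diazo compound is the terminal nitrogen, N4. It reasoned that the dimethylamino group pushes density onto C7 and makes that the nucleophilic end. On that mistaken view of C6, the forecaster thought the two partners were electronically paired for just this way of joining, and it expected an easy climb. For the reaction energy the forecaster argued that two pi bonds are traded for two sigma bonds, which should release a lot of energy. It thought that the lost conjugation on both partners would take some of that back.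

Convention before any number: unless something else is named, an energy here is an electronic energy at ωB97M-V/def2-TZVP on geometries from B3LYP-D3(BJ)/def2-SVP in the gas phase, and a barrier is counted from the separated molecules. For this saddle point the calculation gives a barrier in electronic energy above the separated molecules at ωB97M-V/def2-TZVP//B3LYP-D3(BJ)/def2-SVP in the gas phase that comes to 24.0 kcal/mol. The blind forecast of 12.0 kcal/mol for the barrier in electronic energy above the separated molecules at ωB97M-V/def2-TZVP//B3LYP-D3(BJ)/def2-SVP in the gas phase came out 12.0 kcal/mol too low. On the energy of the whole step: the blind forecast of -31.0 kcal/mol for the reaction energy in electronic energy between the separate, relaxed molecules of the two sides at ωB97M-V/def2-TZVP//B3LYP-D3(BJ)/def2-SVP in the gas phase came out 2.4 kcal/mol too low.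

Next question: from where is the climb counted? The two partners can also sit in a complex, and from that zero the same saddle point has a barrier in electronic energy above the complex of the two partners at ωB97M-V/def2-TZVP//B3LYP-D3(BJ)/def2-SVP in the gas phase that comes to 28.7 kcal/mol. At the level of the geometry, counted from the complex of the two partners the barrier in electronic energy at B3LYP-D3(BJ)/def2-SVP in the gas phase is 7.2 kcal/mol higher than counted from the separated molecules. The depth of the complex is no sharp number here: in a double-zeta basis close partners borrow each other's basis functions, and that lowers both the complex and the transition state by a few kcal/mol against the separated molecules.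

Then the level of theory, same geometries throughout: the barrier in electronic energy above the separated molecules in the gas phase, always with the saddle point and the minima on both sides as optimised at B3LYP-D3(BJ)/def2-SVP, comes to 17.8 kcal/mol at B3LYP-D3(BJ)/def2-SVP, 21.6 kcal/mol at B3LYP-D3(BJ)/def2-TZVP, 21.7 kcal/mol at ωB97X-D/def2-SVP and 24.0 kcal/mol at ωB97M-V/def2-TZVP. Against the geometry's own level there are two shifts to note. With another basis, in electronic energy in the gas phase, the change from B3LYP-D3(BJ)/def2-SVP to B3LYP-D3(BJ)/def2-TZVP//B3LYP-D3(BJ)/def2-SVP raises the barrier, counted from the separated molecules, by 3.8 kcal/mol. With another functional, in electronic energy in the gas phase, the change from B3LYP-D3(BJ)/def2-SVP to ωB97X-D/def2-SVP//B3LYP-D3(BJ)/def2-SVP raises the barrier, counted from the separated molecules, by 3.9 kcal/mol.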